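At the reactant end of the path stand the two partners, bonded as drawn: `[CH:4]#[N+:6][NH-:1]` and `FC(F)(F)Oc1ccc([C:7]#[N:8])cc1`. I read the nitrile imine from its carbon end. C4 carries one hydrogen and is joined to N6 by a triple bond; N6 carries the formal plus charge; N1, on the far side of N6, carries a hydrogen and the formal minus charge. That is a chain of three heavy atoms with nothing on it but those two hydrogens. The nitrile is a benzene ring with two groups opposite each other: the trifluoromethoxy group on one side and the cyano group, C7 triple-bonded to N8, on the other. The whole step reads `[CH:4]#[N+:6][NH-:1].FC(F)(F)Oc1ccc([C:7]#[N:8])cc1>>FC(F)(F)Oc1ccc(-[c:7]2[nH:1][n:6][cH:4][n:8]2)cc1`.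

The step drawn here, read from left to right, is a 1,3-dipolar cycloaddition of a nitrile imine to a nitrile.

Two bonds form, C4-N8 and N1-C7, and they tie the two ends of the chain to the two ends of the cyano group. The product `FC(F)(F)Oc1ccc(-[c:7]2[n:8][cH:4][n:6][nH:1]2)cc1` therefore holds a ring of five atoms, running C7, N1, N6, C4, N8 and back to C7. The aryl group stays on C7, and the hydrogens stay on N1 and C4. In that ring C4-N6 and N8-C7 are ring bonds, and neither is drawn triple any more. Nothing on the trifluoromethoxy side of the molecule changes in the drawing.

Two ground rules for the numbers. Energies are given in electronic energy at B3LYP-D3(BJ)/def2-SVP in the gas phase, unless something else is named, and a barrier is counted from the complex of the two partners. Throughout, by bond order is meant the Wiberg bond order in the IAO basis.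

As a chemist planning this ring closure, I want the top of the climb located. Where does the transition state lie? The transition state lies at 26% of the stretch of the path in which the bonds change. The atom pairs to watch are C4 with N8 and N1 with C7. 25% into the stretch of the path in which the bonds change, the electronic energy at B3LYP-D3(BJ)/def2-SVP in the gas phase stands at 14.3 kcal/mol above the complex of the two partners; C4-N8 is 2.07 Å long (bond order 0.30), N1-C7 is 2.41 Å long (0.17).

How high is the climb? The calculation gives a barrier in electronic energy above the complex of the two partners at B3LYP-D3(BJ)/def2-SVP in the gas phase that comes to 14.3 kcal/mol. Right beside it stands a barrier in electronic energy above the complex of the two partners at ωB97M-V/def2-TZVP//B3LYP-D3(BJ)/def2-SVP in the gas phase that comes to 15.3 kcal/mol.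

How far have the bond changes come at the transition state? Judged by how far the bond changes have come at the transition state, 18% on average (under 40% early, over 60% late), the transition state is early; the per cent of the stretch says where it lies on the way, which is another measure.

Do C4-N8 and N1-C7 change together, or one after the other? Along the path N1-C7 lags behind C4-N8. C4-N8 is half changed at 46% of the stretch of the path in which the bonds change, and N1-C7 is half changed at 65% of that stretch. The path has a single stage.

Past the pass, the pairs to check again are C4 with N8 and N1 with C7. 98% into the stretch of the path in which the bonds change, the electronic energy at B3LYP-D3(BJ)/def2-SVP in the gas phase stands at 61.0 kcal/mol below the complex of the two partners; C4-N8 is 1.38 Å long (bond order 1.29), N1-C7 is 1.48 Å long (1.15). At 98% of that stretch the path is not yet at its end: the energy there lies 14.1 kcal/mol above the minimum at the product end of the path. The full path comes out with a reaction energy of -75.1 kcal/mol in electronic energy between the minima at the two ends of the path at B3LYP-D3(BJ)/def2-SVP in the gas phase.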